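`C[Si:2](C)(C)[N:5]1CC[C:9]1=[O:6]`

On the ring nitrogen N5 of each reactant sits a trimethylsilyl group, and beside N5 in the ring stands the carbonyl carbon C9 with its oxygen O6. Each reactant is a lactam with a four-membered ring. The reaction moves the silyl group from nitrogen to oxygen, as `C[Si:2](C)(C)[N:5]1CC[C:9]1=[O:6]>>C[Si:2](C)(C)[O:6][C:9]1=[N:5]CC1` shows for the hydrogen member. Si2-O6 forms and Si2-N5 breaks, N5-C9 rises to a double bond, and C9-O6 drops to a single bond. The products, such as `C[C@H]1C[N:5]=[C:9]1[O:6][Si:2](C)(C)C`, carry the trimethylsilyl group on O6.

The members differ at one place: the ring carbon bonded to C9, on the side of C9 away from N5. That carbon bears a methyl group in `C[C@H]1CN([Si](C)(C)C)C1=O`, hydrogen in `C[Si](C)(C)N1CCC1=O`, a methoxycarbonyl group in `COC(=O)[C@H]1CN([Si](C)(C)C)C1=O` and a formyl group in `C[Si](C)(C)N1C[C@H](C=O)C1=O`. The drawings sort them into two pairs. In the methyl and hydrogen members the varied position holds no carbonyl of its own, whereas in the methoxycarbonyl and formyl members a second carbonyl stands directly on the ring carbon. The atoms of that second carbonyl belong to none of the bonds that change, and its influence on the migration cannot be read from the bond changes alone.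

The forecaster reasoned that the barrier would depend on the willingness of O6 to bind silicon and on how readily the amide lone pair could relocate. It argued that anything draining density from the ring carbonyl would make O6 a weaker partner for silicon. The forecaster expected that the methyl group would enrich the carbonyl slightly and give a barrier a little below that of the hydrogen member. It judged that the methoxycarbonyl group would pull density away from the ring carbonyl and put the barrier above that of the hydrogen member. The formyl group was thought to withdraw still more strongly, and the forecaster reasoned that it would deplete O6 the most. The forecaster concluded that the barriers would rise from methyl through hydrogen and methoxycarbonyl to formyl.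

To put numbers on this, energies are given in electronic energy at ωB97M-V/def2-TZVP//B3LYP-D3(BJ)/def2-SVP in the gas phase, unless something else is named, and a barrier is counted from the reactant at its lowest located minimum. The blind forecast that the barriers would rise in the order the methyl member, the hydrogen member, the methoxycarbonyl member and the formyl member holds as far as the calculation tells them apart: in rising order of the barrier in electronic energy above the reactant at its lowest located minimum at ωB97M-V/def2-TZVP//B3LYP-D3(BJ)/def2-SVP in the gas phase: the methyl member, 34.8 kcal/mol, and the hydrogen member, 34.9 kcal/mol, about the same; the methoxycarbonyl member, 36.5 kcal/mol, and the formyl member, 36.8 kcal/mol, about the same. Across the four members the calculation gives a range of 2.0 kcal/mol between the lowest and the highest value of the barrier in electronic energy above the reactant at its lowest located minimum at ωB97M-V/def2-TZVP//B3LYP-D3(BJ)/def2-SVP in the gas phase in the series.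

A further quantity to set beside the barriers is the reaction energy. The step from `C[C@H]1CN([Si](C)(C)C)C1=O` to `C[C@H]1CN=C1O[Si](C)(C)C` carries a reaction energy for the methyl member of 8.3 kcal/mol in electronic energy between the separate, relaxed molecules of the two sides at ωB97M-V/def2-TZVP//B3LYP-D3(BJ)/def2-SVP in the gas phase. Its parent, ending in `C[Si](C)(C)OC1=NCC1`, comes with a reaction energy for the hydrogen member of 8.2 kcal/mol in electronic energy between the separate, relaxed molecules of the two sides at ωB97M-V/def2-TZVP//B3LYP-D3(BJ)/def2-SVP in the gas phase. Turning to the pair with a second carbonyl, the ester-bearing ring has a reaction energy for the methoxycarbonyl member of 9.0 kcal/mol in electronic energy between the separate, relaxed molecules of the two sides at ωB97M-V/def2-TZVP//B3LYP-D3(BJ)/def2-SVP in the gas phase. The aldehyde-bearing ring, which gives `C[Si](C)(C)OC1=NC[C@@H]1C=O`, has a reaction energy for the formyl member of 9.4 kcal/mol in electronic energy between the separate, relaxed molecules of the two sides at ωB97M-V/def2-TZVP//B3LYP-D3(BJ)/def2-SVP in the gas phase.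

The next question concerns the saddle point itself, and here the bond orders are of Wiberg's kind, in the IAO basis and the charges are IAO charges, at B3LYP-D3(BJ)/def2-SVP. How far have the bonds at silicon come? The two forming and breaking bonds have made 51% of their change in bond order on average at the transition state of the methyl member, and the two forming and breaking bonds have made 51% of their change in bond order on average at the transition state of the hydrogen member. The two forming and breaking bonds have made 49% of their change in bond order on average at the transition state of the methoxycarbonyl member, and the two forming and breaking bonds have made 51% of their change in bond order on average at the transition state of the formyl member. At the transition state of the hydrogen member, Si2-O6 and Si2-N5 are about equally far along. Si2-O6 and Si2-N5 are about equally far along at the transition state of the methoxycarbonyl member, and Si2-O6 and Si2-N5 are about equally far along at the transition state of the formyl member.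

How evenly do the bonds change across the pairs? The first pair has a synchronicity of 0.95 at the transition state of the methyl member and a synchronicity of 0.96 at the transition state of the hydrogen member. The second pair has a synchronicity of 0.98 at the transition state of the methoxycarbonyl member and a synchronicity of 0.98 at the transition state of the formyl member. As for the position on the path, the transition state is central in all four members.

The last quantity is the charge on the three atoms that exchange the silyl group. The optimised saddle point of the methyl member has Si2 with a charge of 1.20 e at the transition state of the methyl member, N5 with a charge of -0.41 e and O6 with a charge of -0.51 e. The hydrogen member has Si2 with a charge of 1.20 e at the transition state of the hydrogen member, N5 with a charge of -0.42 e and O6 with a charge of -0.51 e. In the methoxycarbonyl member stand Si2 with a charge of 1.20 e at the transition state of the methoxycarbonyl member, N5 with a charge of -0.41 e and O6 with a charge of -0.50 e. The formyl member carries Si2 with a charge of 1.20 e at the transition state of the formyl member, N5 with a charge of -0.41 e and O6 with a charge of -0.50 e.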